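Which bonds have to be made and which broken between the labelled atoms in `C[C:4](=[CH2:7])[C:9](C(=O)C(F)(F)F)=[N+:1]=[N-:6]>>C[C:4]1=[C:9](C(=O)C(F)(F)F)[N:1]=[N:6][CH2:7]1`? The step drawn here, read from left to right, is a 1,5-electrocyclisation of a vinyldiazo compound to a 3H-pyrazole.

One bond is new: C7-N6. It joins the two ends of an open chain of five atoms, C7, C4, C9, N1 and N6. No bond breaks: every pair of atoms joined in the reactant stays joined in the product.

Which of the joined pairs change as drawn? C7-C4 drops to a single bond. C4-C9 rises to a double bond, and C9-N1 drops to a single bond. N1-N6 is drawn as a double bond on both sides of the arrow.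

What does the reactant, `[CH2:7]=[C:4](C)[C:9](=[N+:1]=[N-:6])C(=O)C(F)(F)F`, carry at these atoms? C9 is the diazo carbon, double-bonded to N1. N1 bears the formal positive charge and is double-bonded to N6, the terminal nitrogen, which bears the formal negative charge. C9 also carries a trifluoroacetyl group, a ketone carbonyl whose carbon holds the trifluoromethyl group. C4 is joined to C9 by a single bond, bears a methyl group, and is double-bonded to C7, a methylene end with two hydrogens.

What is new in the product, `C[C:4]1=[C:9](C(=O)C(F)(F)F)[N:1]=[N:6][CH2:7]1`? It holds a five-membered ring, closed by the new bond, and it has no formal charges. C9 now bears the trifluoroacetyl group on a ring double bond, with C4 and its methyl group at the other end of that bond. C7 is a ring methylene group between C4 and N6.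

Barriers from the reactant at its lowest located minimum, in electronic energy, in the gas phase, on geometries optimised at B3LYP-D3(BJ)/def2-SVP. This step's barrier reads 25.7 kcal/mol at B3LYP-D3(BJ)/def2-SVP and 25.9 kcal/mol at B3LYP-D3(BJ)/def2-TZVP, a move by +0.2 kcal/mol. The class's own record, 61 steps computed alike: a median move of 0.0 kcal/mol, eight of ten from -0.6 kcal/mol to +0.3 kcal/mol: this step lies inside that span. A small median move, 0.0 kcal/mol: what counts on a next step of this class computed alike is the allowance, 0.6 kcal/mol around the barrier at B3LYP-D3(BJ)/def2-SVP with the median added: it held in eight of ten or more of these steps. On this step itself 25.7 kcal/mol with the median added gives 25.7 kcal/mol, 0.2 kcal/mol from the 25.9 kcal/mol at B3LYP-D3(BJ)/def2-TZVP: within that allowance; with nothing added the two barriers lie 0.2 kcal/mol apart; this step is itself among the 61 steps counted.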